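As drawn in `CN(C)C(=O)[C:9]1=[CH:7][C@H:11]2[CH2:10][CH2:6][C@@H:2]1[C:3](C#N)=[C:5]2C#N>>CN(C)C(=O)[c:9]1[cH:7][cH:11][c:5](C#N)[c:3](C#N)[cH:2]1.[CH2:10]=[CH2:6]`, the reactant carries a dimethylamide group on C9 and a cyano group on each of C3 and C5. C9 is doubly bonded to C7, and C3 is doubly bonded to C5. Two ring carbons, C2 and C11, each bear one hydrogen and stand between these double bonds: C2 is joined to C9 and C3, and C11 is joined to C7 and C5. The carbon with the dimethylamide group is in this way a neighbour of C2, and the hydrogen-bearing C7 is a neighbour of C11. Each cyano-bearing carbon has one of these two atoms as a neighbour as well, C3 on C2 and C5 on C11. A link of two methylene groups, C6 and C10, joins C2 to C11, with C6 on C2 and C10 on C11.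

In the reaction, C2-C6 and C11-C10 break, and the two methylene carbons leave as ethene, in which C6-C10 rises to a double bond. In the other product, the ring of C9, C7, C11, C5, C3 and C2 is a benzene ring, and C2 and C11 each bear one hydrogen and two ring neighbours.

34 reactions that we have computed ourselves make up a card (a summary in numbers, counted over reactions of one class) of this reaction's class: each is, as drawn, a retro-Diels-Alder loss of an alkene from a bicyclooctadiene to an arene; they all start from a bicyclooctadiene with cyano groups on both carbons of one double bond and a group on the other double bond. Measured from the minimum at the reactant end of the path, every barrier here is an electronic energy at ωB97M-V/def2-TZVP//B3LYP-D3(BJ)/def2-SVP in the gas phase. The card's barriers have a median of 36.8 kcal/mol; eight of ten lie between 36.2 kcal/mol and 37.2 kcal/mol. The card checks itself: one member is left out and estimated by the median of the rest, and so each in turn; the mean miss is 0.4 kcal/mol, and for 100% of the members the estimate comes within two kcal/mol. This reaction's own estimate, made without it, is 36.9 kcal/mol. Calculated, this reaction's barrier is 35.7 kcal/mol. That lies under the lower end of the span of the card's middle eight tenths. Estimate and calculation lie 1.2 kcal/mol apart, the estimate too high; on the mean the card errs by 0.4 kcal/mol, so this miss is the larger. Of the two breaking bonds the card counts, in each reaction, the shorter and the longer; at the saddle point, the shorter breaking bond (C2-C6 here): between 2.08 Å and 2.11 Å in eight of ten of the card's reactions, 2.10 Å by the card's estimate, 2.08 Å in the calculation; the longer breaking bond (C11-C10 here): between 2.12 Å and 2.16 Å in eight of ten of the card's reactions, 2.13 Å by the card's estimate, 2.15 Å in the calculation.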